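`C[C@:4]1(F)[CH:3]=[CH:1][O:7]1`

C4 carries a methyl group and a fluorine atom, and O7 stands next to it. The neighbour on the other side of C4 is C3, which bears one hydrogen, as does C1; these two carbons share the drawn double bond, and O7 is bonded to C1 as well. The drawn ring of the reactant has four members. The reaction as drawn is `C[C@:4]1(F)[CH:3]=[CH:1][O:7]1>>C/[C:4](F)=[CH:3]\[CH:1]=[O:7]`. As drawn, from left to right, this step is a four-electron ring opening of a 2H-oxete. Reading across the arrow, O7-C4 breaks, O7-C1 rises to a double bond, C3-C4 rises to a double bond and C1-C3 drops to a single bond. Each of O7, C1, C3 and C4 stands in at least one of these changes, so the whole ring takes part. The bonds from C4 to fluorine and to the methyl group do not change as drawn; both groups stay on C4, and the structure on the right has no ring. What the drawn structures leave open is the height of the climb and the course of the changes along the path.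

Throughout, energies are given in electronic energy at B3LYP-D3(BJ)/def2-SVP in the gas phase, unless something else is named, and a barrier is counted from the minimum at the reactant end of the path. Charges are IAO charges and bond orders are Wiberg bond orders in the IAO basis. Along the path, the bond to look at is O7-C4, and at 1% of the stretch of the path in which the bonds change the electronic energy at B3LYP-D3(BJ)/def2-SVP in the gas phase is 4.3 kcal/mol above the minimum at the reactant end of the path, with O7-C4 at 1.55 Å (bond order 0.83). How far along the stretch does O7-C4 reach its midpoint? O7-C4 is half changed at 57% of the stretch of the path in which the bonds change. Where does the transition state lie? The transition state lies at 61% of that stretch. Which stage of the change does the saddle point occupy, judged by the bonds? Judged by how far the bond changes have come, the transition state is central. How many stages does the path have? The path has a single stage. How high is the saddle point? The climb to it comes out as a barrier of 19.7 kcal/mol in electronic energy above the minimum at the reactant end of the path at B3LYP-D3(BJ)/def2-SVP in the gas phase. Beside it stands a barrier of 23.0 kcal/mol in electronic energy above the minimum at the reactant end of the path at ωB97M-V/def2-TZVP//B3LYP-D3(BJ)/def2-SVP in the gas phase.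

Back at O7-C4, at 97% of the stretch of the path in which the bonds change the electronic energy at B3LYP-D3(BJ)/def2-SVP in the gas phase is 11.0 kcal/mol above the minimum at the reactant end of the path, with O7-C4 at 2.29 Å (bond order 0.13). In the calculation, the point at 97% of that stretch is not the path's end: its energy stands 39.0 kcal/mol above the minimum at the product end of the path. The calculation assigns the step a -28.0 kcal/mol reaction energy in electronic energy between the minima at the two ends of the path at B3LYP-D3(BJ)/def2-SVP in the gas phase.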